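A: The bonds to make and break in `C=C(C)[N:4]([NH2:7])[CH:2](C)[O:1]C>>[H]/[N:7]=[N+:4](\C(=C)C)[CH-:2]C.C[OH:1]` are these: O1-H7 forms, C2-O1 breaks and N7-H7 breaks.

B: Then H7 leaves N7 for O1, and O1 leaves C2 with its methyl group as methanol. What remains of the other fragment?

A: In the reactant, C2 carries a methyl group, a hydrogen, O1 and N4, while N4 carries C2, N7 and the isopropenyl group. The drawn product keeps those groups on C2 and N4 except for O1, has one hydrogen left on N7, and bears a positive charge on N4 and a negative charge on C2. The saddle point and the minima on both sides were optimised at B3LYP-D3(BJ)/def2-SVP, and every other level is a single point on those geometries.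

B: How high is the barrier on that set of geometries, what separates the two ends, and how far do those numbers differ from level to level?

A: Start with the geometry's own level. What follows is electronic energy at B3LYP-D3(BJ)/def2-SVP in the gas phase wherever nothing else is named, with each barrier counted from the minimum at the reactant end of the path. The step has a barrier in electronic energy above the minimum at the reactant end of the path at B3LYP-D3(BJ)/def2-SVP in the gas phase that comes to 45.1 kcal/mol. Its two ends are separated by a 23.2 kcal/mol reaction energy in electronic energy between the minima at the two ends of the path at B3LYP-D3(BJ)/def2-SVP in the gas phase.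

B: Which level shares its basis set with that one?

A: That is B3LYP/def2-SVP, which has a barrier in electronic energy above the minimum at the reactant end of the path at B3LYP/def2-SVP//B3LYP-D3(BJ)/def2-SVP in the gas phase that comes to 45.4 kcal/mol. The same single points yield a 21.9 kcal/mol reaction energy in electronic energy between the minima at the two ends of the path at B3LYP/def2-SVP//B3LYP-D3(BJ)/def2-SVP in the gas phase. Going from B3LYP-D3(BJ)/def2-SVP to B3LYP/def2-SVP//B3LYP-D3(BJ)/def2-SVP, in electronic energy in the gas phase, moves the barrier, counted from the minimum at the reactant end of the path, by 0.3 kcal/mol, which counts as about the same.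

B: Now the two levels that differ in both functional and basis set. What does M06-2X/def2-TZVP give on these geometries?

A: The calculation arrives at a barrier in electronic energy above the minimum at the reactant end of the path at M06-2X/def2-TZVP//B3LYP-D3(BJ)/def2-SVP in the gas phase that comes to 52.3 kcal/mol. For the two ends it has a 27.3 kcal/mol reaction energy in electronic energy between the minima at the two ends of the path at M06-2X/def2-TZVP//B3LYP-D3(BJ)/def2-SVP in the gas phase. Going from B3LYP-D3(BJ)/def2-SVP to M06-2X/def2-TZVP//B3LYP-D3(BJ)/def2-SVP, in electronic energy in the gas phase, raises the barrier, counted from the minimum at the reactant end of the path, by 7.2 kcal/mol.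

B: And ωB97M-V/def2-TZVP, the remaining level?

A: Here the saddle point stands at a barrier in electronic energy above the minimum at the reactant end of the path at ωB97M-V/def2-TZVP//B3LYP-D3(BJ)/def2-SVP in the gas phase that comes to 50.2 kcal/mol. The two ends come with a 26.9 kcal/mol reaction energy in electronic energy between the minima at the two ends of the path at ωB97M-V/def2-TZVP//B3LYP-D3(BJ)/def2-SVP in the gas phase. Going from B3LYP-D3(BJ)/def2-SVP to ωB97M-V/def2-TZVP//B3LYP-D3(BJ)/def2-SVP, in electronic energy in the gas phase, raises the barrier, counted from the minimum at the reactant end of the path, by 5.1 kcal/mol.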